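`C[SiH:1](C)[O:3]/[CH:4]=[CH:6]\[C:2](c1ccc(C#N)cc1)=[O:9]`

Which bond at Si1 has to be made, and which has to be broken, in `C[SiH:1](C)[O:3]/[CH:4]=[CH:6]\[C:2](c1ccc(C#N)cc1)=[O:9]>>C[SiH:1](C)[O:9]/[C:2](c1ccc(C#N)cc1)=[CH:6]\[CH:4]=[O:3]`? As drawn, from left to right, this step is a 1,5-shift of a silyl group between the two oxygens of a silyl enol ether of a 1,3-dicarbonyl compound. Your answer comes straight from the two drawings: O9-Si1 forms and O3-Si1 breaks. Those are the two bonds that are made and lost outright.

What does silicon carry in the reactant? Si1 bears two methyl groups, one hydrogen and O3, and the methyl groups and the hydrogen stay on it in the product. Now read along the chain that joins the two oxygens. O3 is bonded to C4. C4 carries one hydrogen and is double-bonded to C6. C6 carries one hydrogen and is single-bonded to C2. C2 is double-bonded to O9, and it also bears a benzene ring with a cyano group para to C2. So you have a chain of five atoms, O3, C4, C6, C2 and O9, with an oxygen at each end, a silyl enol ether at C4 and an aryl ketone at C2. Are there any formal charges to keep track of? None, on either side of the arrow, and both sides hold the same atoms.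

What happens to the three carbons between the oxygens? Their bonds change in the same step. C4-O3 rises to a double bond. C2-C6 rises to a double bond. C6-C4 drops to a single bond, and O9-C2 drops to a single bond.

What is new in the product? Si1 now stands on O9, C2 now carries O9 as an ether oxygen beside the aryl group, and C4 is now an aldehyde carbon with O3 as its carbonyl oxygen.

In this class one molecule passes through the saddle point; level, geometries and harmonic frequencies: B3LYP-D3(BJ)/def2-SVP; an ideal gas, 298.15 K, 1 atm; barriers count from the reactant at its lowest located minimum. Added here are the changes in zero-point energy and thermal enthalpy and the entropy term, which is minus the temperature times the change in entropy. This reaction's barrier: 7.9 kcal/mol in electronic energy, 9.9 kcal/mol in free energy; the correction is +2.0 kcal/mol. The entropy term alone comes to +2.8 kcal/mol: a single molecule keeps its translation and nearly all its rotation on the way to the saddle point. Four in five of 106 counted reactions of the class show a correction from +0.4 kcal/mol to +2.2 kcal/mol, median +1.2 kcal/mol; here it lies inside that range. For a further reaction of the class: its electronic barrier plus 1.2 kcal/mol, margin 1.0 kcal/mol: enough in at least four of five counted reactions. Here: 9.1 kcal/mol by the sum, 9.9 kcal/mol by the calculation: 0.8 kcal/mol apart, inside the margin.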